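Let me start with what is drawn. The ethyl member is `CC[C:6](C)=[N+:9]=[N-:7].[CH2:5]=[CH2:8]>>CC[C@:6]1(C)[N:9]=[N:7][CH2:8][CH2:5]1`. The phenyl member is `C[C:6](c1ccccc1)=[N+:9]=[N-:7].[CH2:5]=[CH2:8]>>C[C@:6]1(c2ccccc2)[N:9]=[N:7][CH2:8][CH2:5]1`. Both reactions use the same alkene, and both diazo compounds carry a methyl group on C6. One group differs, ethyl in one member and phenyl in the other, and it stands on C6 as well. C6 is an atom that gets a new bond. The change sits directly on a reacting atom.

Now I count what must happen. C6-C5 forms. N7-C8 forms. Those are the two new bonds, and they close a ring of five atoms: C6, C5, C8, N7 and N9. C5-C8 drops to a single bond, and C6-N9 drops to a single bond. Ethylene carries no group at all. The one thing I vary is at C6.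

Before any number, I ask what the structures alone would suggest. The forecaster reasoned that the phenyl group would conjugate with the diazo unit. It reasoned that this conjugation would stabilise the phenyl reactant. It argued that the filled orbital would be spread into the ring, and that C6 would be a weaker nucleophile. The forecaster expected part of that conjugation to be lost at the transition state, and it thought the ring would have to twist. An ethyl group should help through inductive donation. The forecaster expected the ethyl member to have the lower barrier, and it guessed a definite gap between the two.

Energies now: barriers are counted from the separated molecules; unless something else is named they are given in electronic energy, in the gas phase, at ωB97M-V/def2-TZVP//B3LYP-D3(BJ)/def2-SVP. On the order of the two members, the blind forecast that the ethyl member would have the lower barrier holds: the barrier in electronic energy above the separated molecules at ωB97M-V/def2-TZVP//B3LYP-D3(BJ)/def2-SVP in the gas phase for the ethyl member, 11.2 kcal/mol, is lower than that for the phenyl member, 14.1 kcal/mol. In the calculation, the barrier in electronic energy above the separated molecules at ωB97M-V/def2-TZVP//B3LYP-D3(BJ)/def2-SVP in the gas phase of the ethyl member lies 2.9 kcal/mol below that of the phenyl member. The blind forecast of 3.0 kcal/mol for the gap by which the ethyl member would lie below the other, both barriers taken in electronic energy above the separated molecules at ωB97M-V/def2-TZVP//B3LYP-D3(BJ)/def2-SVP in the gas phase, came out 0.1 kcal/mol too large, which counts as a hit. A second pair of barriers stands beside these: the barrier in electronic energy above the separated molecules at B3LYP-D3(BJ)/def2-SVP in the gas phase for the phenyl member, 11.3 kcal/mol, is higher than that for the ethyl member, 8.2 kcal/mol.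

Now each saddle point, one bond at a time. By bond order is meant the Wiberg bond order in the IAO basis, at B3LYP-D3(BJ)/def2-SVP. The transition state is early in both members. The group sits on C6. C6-C5 is my next bond, and I read it with its partner. The optimised ethyl structure has 2.24 Å for C6-C5 and 2.31 Å for N7-C8 at the transition state of the ethyl member. The phenyl structure has 2.23 Å for C6-C5 and 2.22 Å for N7-C8 at the transition state of the phenyl member. Side by side, the two members are about the same in the C6-C5 distance, the share of its change in bond order that C6-C5 has made and the share of its change in bond order that N7-C8 has made, all at the transition state. Now the balance between the two new bonds in the phenyl member. C6-C5 and N7-C8 are about equally far along at the transition state of the phenyl member. N7-C8 is the new bond at the terminal nitrogen, and I set the two members against each other there. N7-C8 at the transition state of the ethyl member, 2.31 Å, is longer than that bond at the transition state of the phenyl member, 2.22 Å.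

Where does the step end? I look at the closed ring of each member. The reaction energy in electronic energy between the separate, relaxed molecules of the two sides at ωB97M-V/def2-TZVP//B3LYP-D3(BJ)/def2-SVP in the gas phase for the phenyl member, -38.3 kcal/mol, is higher than that for the ethyl member, -44.5 kcal/mol.

Does the N7-C8 distance at the transition state go with the barrier in this pair?

In this pair the lower barrier in electronic energy above the separated molecules at ωB97M-V/def2-TZVP//B3LYP-D3(BJ)/def2-SVP in the gas phase goes with the longer N7-C8 distance at the transition state.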